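At the reactant end two molecules lie side by side and no bond between them exists yet. One is `Br[C:4]#[N+:1][O-:7]`, a chain of three reacting atoms: C4, which carries the bromine, then N1 with a formal positive charge, then O7 with a formal negative charge. The other is `C/[CH:5]=[CH:3]\CO`, an alkene in which C5 bears a methyl group and C3 bears the hydroxymethyl group.

What has to happen to reach `C[C@H:5]1[C:4](Br)=[N:1][O:7][C@H:3]1CO`? The whole change is `Br[C:4]#[N+:1][O-:7].C/[CH:5]=[CH:3]\CO>>C[C@H:5]1[C:4](Br)=[N:1][O:7][C@H:3]1CO`. C4-C5 forms and O7-C3 forms, and these two new bonds close a ring. In the drawn structures C4-N1 drops to a double bond and C5-C3 drops to a single bond. The methyl group and the hydroxymethyl group end on neighbouring ring carbons.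

Which atoms take part at the saddle point? They are C4, N1 and O7 of one molecule and C3 and C5 of the other, so the reacting atoms form a ring of five atoms at the transition state.

Three things are open. Does the path pass through an intermediate? Where on the path does the transition state lie? How high is the climb to it?

Some conventions are needed to read what comes next: the bond orders are of Wiberg's kind, in the IAO basis. As for the energies, the level is B3LYP-D3(BJ)/def2-SVP in the gas phase and the energies are given in electronic energy, unless something else is named; a barrier is counted from the complex of the two partners.

On the matter of an intermediate, the path runs in one stage.

Now to the top of the climb. The things to look at there are the two gaps that have to close, from C4 to C5 and from O7 to C3, and the bond order that each has acquired. In the calculation, at 26% of the stretch of the path in which the bonds change the electronic energy at B3LYP-D3(BJ)/def2-SVP in the gas phase is 11.0 kcal/mol above the complex of the two partners, with C4-C5 at 2.27 Å (bond order 0.25), O7-C3 at 2.50 Å (0.17).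

How is that position to be judged? Here judged by how far the bond changes have come, the transition state is early.

How high, then, is the climb? Along the path itself the calculation finds a barrier in electronic energy above the complex of the two partners at B3LYP-D3(BJ)/def2-SVP in the gas phase that comes to 11.0 kcal/mol. A single-point energy on the same geometries yields a barrier in electronic energy above the complex of the two partners at ωB97M-V/def2-TZVP//B3LYP-D3(BJ)/def2-SVP in the gas phase that comes to 14.9 kcal/mol.

At which points of the path do the new bonds reach the midpoint of their change? For the carbon-carbon bond, C4-C5 is half changed at 42% of the stretch of the path in which the bonds change. For the oxygen-carbon bond, O7-C3 is half changed at 55% of that stretch.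

What remains is the product end. There the ring is closed, and the same two distances and bond orders are worth reading again, along with the energy relative to the starting complex: at 100% of the stretch of the path in which the bonds change the electronic energy at B3LYP-D3(BJ)/def2-SVP in the gas phase is 38.5 kcal/mol below the complex of the two partners, with C4-C5 at 1.54 Å (bond order 0.97), O7-C3 at 1.63 Å (0.82).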